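How high is the barrier of this step, and how far does the number differ from one level of theory to the next?

Let us begin with the step as drawn: `CN(C)C(=O)[C:3]1=[CH:8][C@@H:5]2[C:1](C)=[CH:7][C@H:2]1[C:9](=O)[O:10]2>>CN(C)C(=O)[c:3]1[cH:2][cH:7][c:1](C)[cH:5][cH:8]1.O=[C:9]=[O:10]`. Look first at what the reacting atoms carry. C3 bears the dimethylamide group and is double-bonded to C8. C1 bears the methyl group and is double-bonded to C7. C2 is bonded to C3, to C7 and to the carbonyl carbon C9. C5 is bonded to C1, to C8 and to the oxygen O10. C9 and O10 are bonded to each other, and this pair forms a bridge between C2 and C5 across the six-membered carbon ring. On the right of the arrow, C2-C9 and C5-O10 are gone: the bridge has left as carbon dioxide, and the carbon ring remains with its methyl and dimethylamide groups.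

As drawn, from left to right, this step is a retro-Diels-Alder loss of carbon dioxide from the bicyclic adduct of a 2-pyrone and an alkyne.

That leaves three questions to work through. How high is the saddle point of this step? What does each level give for it? And how far does each of them lie from the level of the geometry?

The saddle point and the minima on both sides were optimised at B3LYP-D3(BJ)/def2-SVP, and each of the other levels is a single point on those geometries. What follows is electronic energy at B3LYP-D3(BJ)/def2-SVP in the gas phase wherever nothing else is named, with each barrier counted from the reactant at its lowest located minimum.

The starting number for this step is a barrier in electronic energy above the reactant at its lowest located minimum at B3LYP-D3(BJ)/def2-SVP in the gas phase that comes to 15.5 kcal/mol. Changing the basis set brings a barrier in electronic energy above the reactant at its lowest located minimum at B3LYP-D3(BJ)/6-31G(d)//B3LYP-D3(BJ)/def2-SVP in the gas phase that comes to 14.7 kcal/mol. A second change of basis set brings a barrier in electronic energy above the reactant at its lowest located minimum at B3LYP-D3(BJ)/def2-TZVP//B3LYP-D3(BJ)/def2-SVP in the gas phase that comes to 13.1 kcal/mol. Keeping that second basis set and turning to another functional, the calculation finds a barrier in electronic energy above the reactant at its lowest located minimum at PBE0-D3(BJ)/def2-TZVP//B3LYP-D3(BJ)/def2-SVP in the gas phase that comes to 17.6 kcal/mol. Next in the row stands a barrier in electronic energy above the reactant at its lowest located minimum at M06-2X/def2-TZVP//B3LYP-D3(BJ)/def2-SVP in the gas phase that comes to 21.2 kcal/mol. Back on the basis set of the geometry, one last functional brings a barrier in electronic energy above the reactant at its lowest located minimum at ωB97X-D/def2-SVP//B3LYP-D3(BJ)/def2-SVP in the gas phase that comes to 20.9 kcal/mol.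

Now the reaction energies, taken in the same order. The row opens with a reaction energy in electronic energy between the separate, relaxed molecules of the two sides at B3LYP-D3(BJ)/def2-SVP in the gas phase that comes to -45.0 kcal/mol. The two changes of basis set bring a reaction energy in electronic energy between the separate, relaxed molecules of the two sides at B3LYP-D3(BJ)/6-31G(d)//B3LYP-D3(BJ)/def2-SVP in the gas phase that comes to -43.9 kcal/mol and a reaction energy in electronic energy between the separate, relaxed molecules of the two sides at B3LYP-D3(BJ)/def2-TZVP//B3LYP-D3(BJ)/def2-SVP in the gas phase that comes to -50.6 kcal/mol. The next two functionals bring a reaction energy in electronic energy between the separate, relaxed molecules of the two sides at PBE0-D3(BJ)/def2-TZVP//B3LYP-D3(BJ)/def2-SVP in the gas phase that comes to -42.0 kcal/mol and a reaction energy in electronic energy between the separate, relaxed molecules of the two sides at M06-2X/def2-TZVP//B3LYP-D3(BJ)/def2-SVP in the gas phase that comes to -44.1 kcal/mol. The row closes with a reaction energy in electronic energy between the separate, relaxed molecules of the two sides at ωB97X-D/def2-SVP//B3LYP-D3(BJ)/def2-SVP in the gas phase that comes to -41.5 kcal/mol.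

That leaves the last question, each level set against the level of the geometry. Take the basis sets to begin with: going from B3LYP-D3(BJ)/def2-SVP to B3LYP-D3(BJ)/6-31G(d)//B3LYP-D3(BJ)/def2-SVP, in electronic energy in the gas phase, moves the barrier, counted from the reactant at its lowest located minimum, by 0.8 kcal/mol, which counts as about the same. For the second basis set, going from B3LYP-D3(BJ)/def2-SVP to B3LYP-D3(BJ)/def2-TZVP//B3LYP-D3(BJ)/def2-SVP, in electronic energy in the gas phase, lowers the barrier, counted from the reactant at its lowest located minimum, by 2.4 kcal/mol. Turning to the other functionals, going from B3LYP-D3(BJ)/def2-SVP to PBE0-D3(BJ)/def2-TZVP//B3LYP-D3(BJ)/def2-SVP, in electronic energy in the gas phase, raises the barrier, counted from the reactant at its lowest located minimum, by 2.1 kcal/mol. Next in the row, going from B3LYP-D3(BJ)/def2-SVP to M06-2X/def2-TZVP//B3LYP-D3(BJ)/def2-SVP, in electronic energy in the gas phase, raises the barrier, counted from the reactant at its lowest located minimum, by 5.7 kcal/mol. And to close the row, going from B3LYP-D3(BJ)/def2-SVP to ωB97X-D/def2-SVP//B3LYP-D3(BJ)/def2-SVP, in electronic energy in the gas phase, raises the barrier, counted from the reactant at its lowest located minimum, by 5.4 kcal/mol.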